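For the step `C1CC1[N+:4](=[CH2:9])[O-:2].Fc1cccc([C:8]#[CH:6])c1>>Fc1cccc([C:8]2=[CH:6][CH2:9][N:4](C3CC3)[O:2]2)c1`, how high is the barrier, and how far does its number differ from one level of theory to another on one set of geometries?

Two bonds have to be made, C9-C6 and O2-C8, and no bond is drawn as breaking outright. C9-N4 drops to a single bond, and C6-C8 drops from a triple to a double bond. In `[CH2:9]=[N+:4]([O-:2])C1CC1`, C9 is the methylene end, double-bonded to N4; N4 bears the cyclopropyl group and the positive charge, and O2 bears the negative charge. In `[CH:6]#[C:8]c1cccc(F)c1`, C6 is the alkyne carbon that carries hydrogen and C8 is the alkyne carbon that carries the fluorinated benzene ring. The drawn product `Fc1cccc([C:8]2=[CH:6][CH2:9][N:4](C3CC3)[O:2]2)c1` is a neutral five-membered ring running O2, N4, C9, C6, C8, with the cyclopropyl group on N4 and the fluorinated benzene ring on C8.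

The step drawn here, read from left to right, is a 1,3-dipolar cycloaddition of a nitrone to an alkyne.

The geometries come from B3LYP-D3(BJ)/def2-SVP: the saddle point and the minima on both sides were optimised there, and every other level is a single point on those geometries. At the saddle point the reacting atoms C9, C6, C8, O2 and N4 form a ring of five atoms. What barrier belongs to the geometry's own level? What do the other levels give for this same saddle point? And how large is each shift against the geometry's own level?

Unless something else is named, an energy here is an electronic energy at B3LYP-D3(BJ)/def2-SVP in the gas phase and a barrier is counted from the separated molecules. For the geometry's own level, the calculation arrives at a 6.8 kcal/mol barrier above the separated molecules, in electronic energy at B3LYP-D3(BJ)/def2-SVP in the gas phase. With the dispersion term switched off, the saddle point stands at a 13.9 kcal/mol barrier above the separated molecules, in electronic energy at B3LYP/def2-SVP//B3LYP-D3(BJ)/def2-SVP in the gas phase. The next basis set, with the dispersion term kept, brings a 10.9 kcal/mol barrier above the separated molecules, in electronic energy at B3LYP-D3(BJ)/def2-TZVP//B3LYP-D3(BJ)/def2-SVP in the gas phase. Another functional on that same basis set yields a 12.7 kcal/mol barrier above the separated molecules, in electronic energy at ωB97M-V/def2-TZVP//B3LYP-D3(BJ)/def2-SVP in the gas phase.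

Now the reaction energies, in the same order of levels. The geometry's own level assigns the step a -51.5 kcal/mol reaction energy between the separate, relaxed molecules of the two sides, in electronic energy at B3LYP-D3(BJ)/def2-SVP in the gas phase. With the dispersion term switched off, the step comes to a -45.7 kcal/mol reaction energy between the separate, relaxed molecules of the two sides, in electronic energy at B3LYP/def2-SVP//B3LYP-D3(BJ)/def2-SVP in the gas phase. The next basis set brings a -44.7 kcal/mol reaction energy between the separate, relaxed molecules of the two sides, in electronic energy at B3LYP-D3(BJ)/def2-TZVP//B3LYP-D3(BJ)/def2-SVP in the gas phase. The other functional on that basis set yields a -52.6 kcal/mol reaction energy between the separate, relaxed molecules of the two sides, in electronic energy at ωB97M-V/def2-TZVP//B3LYP-D3(BJ)/def2-SVP in the gas phase.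

That leaves the shifts of the barrier against the geometry's own level. The dispersion term comes in a piece of its own: at B3LYP-D3(BJ)/def2-SVP, in electronic energy, the D3(BJ) dispersion term lowers the barrier, counted from the separated molecules, by 7.1 kcal/mol. For the change of basis set, going from B3LYP-D3(BJ)/def2-SVP to B3LYP-D3(BJ)/def2-TZVP//B3LYP-D3(BJ)/def2-SVP, in electronic energy in the gas phase, raises the barrier, counted from the separated molecules, by 4.1 kcal/mol. For the change of both functional and basis set, going from B3LYP-D3(BJ)/def2-SVP to ωB97M-V/def2-TZVP//B3LYP-D3(BJ)/def2-SVP, in electronic energy in the gas phase, raises the barrier, counted from the separated molecules, by 5.9 kcal/mol.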